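Which groups sit on or next to the reacting atoms in `CC(C)/[CH:3]=[S+:6]/[O-:5].NC(=O)[CH:1]=[CH2:4]>>CC(C)[C@H:3]1[S:6][O:5][C@H:1](C(N)=O)[CH2:4]1`? In the sulfur partner, C3 carries one hydrogen and an isopropyl group and is doubly bonded to S6. S6 bears a formal positive charge and is singly bonded to O5, which bears a formal negative charge. In the alkene, C1 carries one hydrogen and a primary amide group and is doubly bonded to C4, a methylene end.

Which ends can meet? The chain of C3, S6 and O5 has two ends, C3 and O5, and the alkene offers two ends, C1 and C4. Two pairings of these ends exist.

Which pairing does the product show? In `CC(C)[C@@H:3]1[CH2:4][C@@H:1](C(N)=O)[O:5][S:6]1`, C3 is joined to the methylene carbon C4, and O5 is joined to C1. The oxygen and the amide group therefore share C1, and the isopropyl group stands on the carbon that is joined to S6 and C4.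

What does the product look like as a whole? It is a ring of five atoms, running C3, S6, O5, C1, C4 and back to C3. C3 and C1 are stereocentres, each with one hydrogen and the group it carried from the start, and C4 is a methylene link between them. S6 and O5 are neutral as drawn, and the sulfur now has two single bonds in the ring.

What shape does the step take on its way there? The transition state is exo, with the amide carbonyl group s-cis to the C1-C4 double bond, and in it the reacting atoms form a ring of five atoms.

How high is the barrier of this step?

Each number in a solvent rests on single points at the gas-phase geometries, in electronic energy at B3LYP-D3(BJ)/def2-SVP, and is set against the gas phase; the barrier is counted from the complex of the two partners; up to 0.5 kcal/mol counts as about the same. The calculation finds a barrier of 14.0 kcal/mol in the gas phase.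

With the conductor-like model, acetonitrile lowers the barrier by 0.5 kcal/mol; toluene lowers it by 0.2 kcal/mol: both count as about the same as in the gas phase. With SMD, acetonitrile lowers the barrier by 1.0 kcal/mol; toluene lowers it by 0.5 kcal/mol: the second counts as about the same as in the gas phase. For each solvent the two continuum models, the conductor-like one and SMD, give barriers within 0.5 kcal/mol of each other.

By charge is meant the IAO charge. The labelled atoms are C3, S6 and O5 of the sulfur partner and C1 and C4 of the alkene, and at them C3-C4 forms, O5-C1 forms, C3-S6 drops to a single bond and C4-C1 drops to a single bond. The labelled atoms bear 0.45 e less charge, whatever its sign, at the transition state than at the reactant end of the path. In every 100 steps computed alike whose labelled atoms bear over 0.10 e less charge, signs aside, at the transition state, acetonitrile in the conductor-like model lowers the barrier in 31, raises it in 33 and leaves it about the same in 36: this step belongs to the 36 with about the same barrier; in SMD acetonitrile lowers this step's barrier. Oxidised sulfur needs a larger basis than def2-SVP. B3LYP-D3(BJ)/def2-SVP puts this step's gas-phase barrier too low: on the same geometries ωB97M-V/def2-TZVP gives 22.1 kcal/mol.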